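I start with what is drawn. Both reactions use the same dipole, `C[C:8]#[N+:9][O-:3]`. Its carbon is C8 and its oxygen is O3, with N9 between them. The other partner is a five-membered ring enone: `C[C:6]1=[CH:1]CCC1=O` in the methyl member and `COC(=O)[C:6]1=[CH:1]CCC1=O` in the methoxycarbonyl member. C6 and C1 are the two alkene carbons. C6 sits next to the ring ketone and carries the group that varies. C1 carries a hydrogen. I commit to the bonds: C8-C6 forms and O3-C1 forms. The varied group stands directly on an atom that gains a bond.

From these structures the forecaster reasoned that a nitrile oxide would react best with an alkene poor in electrons. It reasoned that the ketone would already withdraw density from the double bond. It expected the ester group to add a second withdrawing group and to lower the empty alkene orbital further. It expected the methyl group to feed density into the double bond and make the alkene a poorer match for the dipole. It thought that the ester would lose part of its conjugation at a pyramidalizing C6. It reasoned that this loss would trim the advantage. The forecaster expected the methoxycarbonyl member to have the lower barrier, and it guessed a figure for the gap.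

For the energies, unless something else is named, an energy here is an electronic energy at ωB97M-V/def2-TZVP on geometries from B3LYP-D3(BJ)/def2-SVP in the gas phase, and a barrier is counted from the separated molecules. The blind forecast that the methoxycarbonyl member would have the lower barrier holds: the barrier in electronic energy above the separated molecules at ωB97M-V/def2-TZVP//B3LYP-D3(BJ)/def2-SVP in the gas phase for the methoxycarbonyl member, 6.4 kcal/mol, is lower than that for the methyl member, 11.6 kcal/mol. On the size of the gap, the blind forecast of 2.0 kcal/mol for the gap by which the methoxycarbonyl member would lie below the other, both barriers taken in electronic energy above the separated molecules at ωB97M-V/def2-TZVP//B3LYP-D3(BJ)/def2-SVP in the gas phase, came out 3.2 kcal/mol too small. For the pair, the barrier in electronic energy above the separated molecules at ωB97M-V/def2-TZVP//B3LYP-D3(BJ)/def2-SVP in the gas phase of the methoxycarbonyl member lies 5.2 kcal/mol below that of the methyl member.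

Now I go to the transition state, a ring of five reacting atoms in each member. The group stands on C6. I take C8-C6 now. The methyl member shows a C8-C6 distance of 2.22 Å at the transition state of the methyl member. The methoxycarbonyl member shows a C8-C6 distance of 2.25 Å at the transition state of the methoxycarbonyl member. Then I turn to O3-C1, the other new bond. O3-C1 at the transition state of the methyl member, 2.16 Å, is longer than that bond at the transition state of the methoxycarbonyl member, 2.07 Å.

I want bond orders as well. The bond orders are of Wiberg's kind, in the IAO basis, at B3LYP-D3(BJ)/def2-SVP. How far have the two forming bonds come? The mean share of their change in bond order that the two forming bonds have made at the transition state of the methyl member, 30%, and that at the transition state of the methoxycarbonyl member, 31%, are about the same. Within the methyl member, at the transition state of the methyl member, O3-C1 and C8-C6 are about equally far along. How evenly do they change? The synchronicity at the transition state of the methoxycarbonyl member, 0.84, is smaller than that at the transition state of the methyl member, 0.96. Where on the path does each saddle point lie? The transition state is early in both members. And where does each step end? The reaction energy in electronic energy between the separate, relaxed molecules of the two sides at ωB97M-V/def2-TZVP//B3LYP-D3(BJ)/def2-SVP in the gas phase for the methyl member, -44.7 kcal/mol, is higher than that for the methoxycarbonyl member, -46.5 kcal/mol. I also look at a second pair of barriers: the barrier in electronic energy above the separated molecules at B3LYP-D3(BJ)/def2-SVP in the gas phase for the methoxycarbonyl member, 2.4 kcal/mol, is lower than that for the methyl member, 7.4 kcal/mol.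

Does the O3-C1 distance at the transition state go along with the barrier here?

In this pair the lower barrier in electronic energy above the separated molecules at ωB97M-V/def2-TZVP//B3LYP-D3(BJ)/def2-SVP in the gas phase goes with the shorter O3-C1 distance at the transition state.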